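`C[Si:6](C)(C)[C@H:8]1[CH:9]=[CH:7][CH:3]=[C:2]1C(F)F>>C[Si:6](C)(C)[C:2]1(C(F)F)[CH:8]=[CH:9][CH:7]=[CH:3]1`

`C[Si:6](C)(C)[C@@H:8]1[CH:9]=[CH:7][CH:3]=[C:2]1c1ccco1>>C[Si:6](C)(C)[C:2]1(c2ccco2)[CH:8]=[CH:9][CH:7]=[CH:3]1`

One class holds both reactions shown: taken from left to right as drawn, either one is a [1,5]-sigmatropic shift of a silyl group around a cyclopentadiene ring.

One swap separates the two structures: the group on C2 is a difluoromethyl group in the difluoromethyl member and a furan ring, joined through the carbon next to its oxygen, in the 2-furyl member. Notes on the left-hand side first, for both members. It is a five-membered carbon ring carrying a trimethylsilyl group and the varied group on two neighbouring ring carbons. Going round the ring: C8, C9, C7, C3, C2, then back to C8. Silicon Si6 sits on C8, a saturated ring carbon, and the double bonds are C2-C3 and C7-C9. On the right-hand side, C2 is the saturated ring carbon and holds both Si6 and the varied group, and the double bonds are C8-C9 and C3-C7. Bond changes, the same in both members: Si6-C2 forms and Si6-C8 breaks. C8-C9 and C3-C7 each rise to a double bond; C2-C3 and C7-C9 each drop to a single bond. The varied group stands on C2 on both sides, so it sits directly on an atom whose bonds change, and next to C8, the atom that gives up Si6.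

Lower means more negative or less positive, and a lower member is named only where the two differ by more than 1.0 kcal/mol; the structures of reactants and products were optimised once, in the gas phase, and both media use them; what is compared throughout is the electronic reaction energy at B3LYP-D3(BJ)/def2-SVP; right-hand side less left-hand side, taken between the reactant and the product, each at its lowest located minimum: that is either member's reaction energy.

Taken in the gas phase, the reaction energy is 2.2 kcal/mol in the difluoromethyl member's case and 7.5 kcal/mol in the 2-furyl member's: the difluoromethyl member is lower in reaction energy by 5.3 kcal/mol.

For the reaction energy in a conductor-like polarizable continuum model of acetonitrile the calculation returns 2.9 kcal/mol for the difluoromethyl member and 7.6 kcal/mol for the 2-furyl member, so that the difluoromethyl member lies 4.7 kcal/mol lower.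

Subtracting the difluoromethyl member's reaction energy from the 2-furyl member's gives the energy of a formal exchange: the 2-furyl member's reaction forwards, the difluoromethyl member's backwards.

As the medium changes, the difluoromethyl member's reaction energy shifts by +0.7 kcal/mol, the 2-furyl member's by +0.1 kcal/mol; that takes the difference from +5.3 kcal/mol to +4.7 kcal/mol: a change of 0.6 kcal/mol.

The count for this class covers 127 pairs built from 106 reactions: this change of medium shifts a reaction energy by 0.2 kcal/mol and the difference within a pair by 0.4 kcal/mol, median sizes; in eight pairs out of ten the difference changes by at most 0.6 kcal/mol; for the 108 pairs that can be ranked in the gas phase, the ranking in the conductor-like model of acetonitrile is the same in 104, reversed in none and too close to call in 4; this pair was itself counted.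

If a further pair from the class is to be judged, estimate the difference in the conductor-like model of acetonitrile by the one in the gas phase; eight times out of ten the two lie within 0.6 kcal/mol; the ranking is kept in 104 of 108 ranked pairs; here the difference is no steadier than a single reaction energy, whose median shift is 0.2 kcal/mol against 0.4 kcal/mol; the 0.6 kcal/mol reflects how the differences scatter, not how accurate the continuum model is.

For this pair the rule is off by 0.6 kcal/mol, a miss within the 0.6 kcal/mol that covers eight pairs in ten; and the difluoromethyl member keeps the lower reaction energy from the gas phase to the conductor-like model of acetonitrile.

How often such an estimate holds was counted on some computed cases of the class; for further cases it may hold less often.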